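`CC[N+:7](=[CH2:2])[O-:5].Fc1ccccc1[C:3]#[CH:6]`

Begin with the ring of five atoms in which the bonds change: C2, N7, O5, C6 and C3. You will see where each of them comes from once the reaction is in front of you: `CC[N+:7](=[CH2:2])[O-:5].Fc1ccccc1[C:3]#[CH:6]>>CC[N:7]1[CH2:2][C:3](c2ccccc2F)=[CH:6][O:5]1`. The step drawn here, read from left to right, is a 1,3-dipolar cycloaddition of a nitrone to an alkyne.

Take the left side atom by atom. In `[CH2:2]=[N+:7]([O-:5])CC` you find N7 with a positive formal charge. It carries an ethyl group, a double bond to the methylene carbon C2 and a single bond to O5, which bears the negative formal charge. So three of the five ring atoms are joined in one molecule, C2 to N7 to O5. In `[CH:6]#[C:3]c1ccccc1F` you have the other two: C3 and C6 are joined by a triple bond, C3 bears the fluorophenyl group, and C6 is the end of the alkyne with its hydrogen.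

Now read the right side, `CC[N:7]1[CH2:2][C:3](c2ccccc2F)=[CH:6][O:5]1`: a five-membered ring, with the ethyl group on N7 and the fluorophenyl group on C3. Two new bonds close it: C2-C3 forms, and O5-C6 forms. In the same step C2-N7 drops to a single bond, and C3-C6 drops to a double bond. The formal charges on N7 and O5 are gone on that side.

That is what the drawing tells you; the rest is for the calculation. A note on how to read what comes: here the level is B3LYP-D3(BJ)/def2-SVP in the gas phase, energies are told in electronic energy and a barrier is measured from the complex of the two partners, save where something else is named, and by bond order is meant the Wiberg bond order in the IAO basis.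

Keep your eyes on C2-C3 and O5-C6: 25% into the stretch of the path in which the bonds change, the electronic energy at B3LYP-D3(BJ)/def2-SVP in the gas phase stands at 12.0 kcal/mol above the complex of the two partners; C2-C3 is 2.46 Å long (bond order 0.14), O5-C6 is 2.18 Å long (0.20).

Where does the transition state lie? The transition state is reached at 42% of the stretch of the path in which the bonds change. How far have the two forming bonds come there? Early or late is judged here by the bond orders: on average the two forming bonds have come 32% of their way at the transition state (early under 40%, late over 60%), which makes it early; the place on the way, in per cent of the stretch, is a second measure. Which of them has come further? At the transition state, O5-C6 and C2-C3 are about equally far along. And how high is that saddle point? The calculation arrives at a barrier that comes to 14.6 kcal/mol above the complex of the two partners, in electronic energy at B3LYP-D3(BJ)/def2-SVP in the gas phase. Beside it stands a barrier that comes to 17.5 kcal/mol above the complex of the two partners, in electronic energy at ωB97M-V/def2-TZVP//B3LYP-D3(BJ)/def2-SVP in the gas phase.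

Now the order of events along the path: do O5-C6 and C2-C3 change one after the other, or together? Along the path O5-C6 and C2-C3 change together. The path runs in one stage.

Now return to C2-C3 and O5-C6: 96% into the stretch of the path in which the bonds change, the electronic energy at B3LYP-D3(BJ)/def2-SVP in the gas phase stands at 29.7 kcal/mol below the complex of the two partners; C2-C3 is 1.60 Å long (bond order 0.93), O5-C6 is 1.43 Å long (1.01). Note that the point at 96% of that stretch is not the path's end: its energy stands 13.2 kcal/mol above the minimum at the product end of the path. For the whole step you have a reaction energy that comes to -42.9 kcal/mol between the minima at the two ends of the path, in electronic energy at B3LYP-D3(BJ)/def2-SVP in the gas phase.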